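At the reactant end of the path the two partners have the bonds they are drawn with, and the first thing to establish is exactly what those bonds are. The reaction is `C/[CH:6]=[CH:3]\O.N[CH:9]=[O:8]>>C[CH:6]1[O:8][CH:9](N)[CH:3]1O`. On the left, `C/[CH:6]=[CH:3]\O` carries a methyl group on C6 and a hydroxyl group on C3, with a double bond between these two carbons. The second partner, `N[CH:9]=[O:8]`, carries an amino group on C9, and C9 is doubly bonded to O8. On the right, `C[CH:6]1[O:8][CH:9](N)[CH:3]1O` is a four-membered ring of C3, C9, O8 and C6, with the hydroxyl group still on C3, the methyl group still on C6 and the amino group still on C9.

What has to change to get from one side to the other? Each partner brings two atoms to the new ring: C3 and C6 from the first, C9 and O8 from the second. Two bonds form, C3-C9 and C6-O8. C3-C6 drops to a single bond, and C9-O8 drops to a single bond.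

That list says which bonds are involved and leaves the rest open. How high is the climb? Where on the path does the transition state lie? And do the two new bonds change together or one after the other? A drawing holds neither distances nor energies, and each of these questions has to wait for its number.

Two conventions must be fixed before any number can be weighed. Unless something else is named, an energy here is an electronic energy at B3LYP-D3(BJ)/def2-SVP in the gas phase, and a barrier is counted from the complex of the two partners. By bond order is meant the Wiberg bond order in the IAO basis.

The gaps to watch are those between C3 and C9 and between C6 and O8, each with its bond order. At 23% of the stretch of the path in which the bonds change the electronic energy at B3LYP-D3(BJ)/def2-SVP in the gas phase is 58.9 kcal/mol above the complex of the two partners, with C3-C9 at 2.14 Å (bond order 0.16), C6-O8 at 2.05 Å (0.14).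

Next comes the crest of the path. Where does it lie? The transition state lies at 42% of the stretch of the path in which the bonds change. How high is it? The calculation gives a barrier in electronic energy above the complex of the two partners at B3LYP-D3(BJ)/def2-SVP in the gas phase that comes to 67.4 kcal/mol. Next to it comes a barrier in electronic energy above the complex of the two partners at ωB97M-V/def2-TZVP//B3LYP-D3(BJ)/def2-SVP in the gas phase that comes to 67.2 kcal/mol.

A place on the path is one measure of the crest; the state of the bonds there is another. What do the bond changes say of it? Judged by how far the bond changes have come, the transition state is central.

Now the timing of the two new bonds, each taken on its own. C3-C9 reaches half of its change at 44% of the stretch of the path in which the bonds change, and C6-O8 reaches half of its change at 46% of that stretch. Does the profile hold any intermediate between its two ends? The path has a single stage.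

One more look at the same two gaps remains to be taken, this time close to where the stretch of bond change runs out. At 95% of the stretch of the path in which the bonds change the electronic energy at B3LYP-D3(BJ)/def2-SVP in the gas phase is 31.4 kcal/mol above the complex of the two partners, with C3-C9 at 1.68 Å (bond order 0.88), C6-O8 at 1.59 Å (0.87). The point at 95% of that stretch is not the path's end: its energy stands 12.2 kcal/mol above the minimum at the product end of the path. The calculation closes the step with a reaction energy of 19.2 kcal/mol in electronic energy between the minima at the two ends of the path at B3LYP-D3(BJ)/def2-SVP in the gas phase.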